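`O=[C:6]([N:8]=[N+:4]=[N-:9])[CH2:5]Br`

Three sites carry the change in this step, and the drawing shows what sits on each. C5 is a methylene carbon: it bears a bromine atom and two hydrogens, and its fourth bond goes to C6. C6 is a carbonyl carbon: it carries a doubly bonded oxygen, and its other two bonds go to C5 and N8. N8 is the inner end of an azide chain, in which N8, N4 and N9 are joined in a row; N4 is drawn with a formal positive charge and N9 with a formal negative charge. Bromine is thus the one substituent other than hydrogen on C5, and it stands next to the carbonyl carbon.

The reaction as drawn is `O=[C:6]([N:8]=[N+:4]=[N-:9])[CH2:5]Br>>[N:9]#[N:4].O=[C:6]=[N:8][CH2:5]Br`. The single reactant is an acyl azide, and the two products are dinitrogen and an isocyanate that has a bromomethyl group on its nitrogen.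

The step drawn here, read from left to right, is a Curtius rearrangement.

Read from the structures, the step comes down to three bonds that form or break and two that change in order. C5-N8 forms, between two atoms that are joined through C6 in the reactant. C5-C6 breaks, and N8-N4 breaks. The bromomethyl unit, C5 with its bromine and two hydrogens, therefore ends on N8. C5 exchanges a carbon neighbour for a nitrogen neighbour, and N8 exchanges a nitrogen neighbour for a carbon neighbour, so that N8 has two neighbours on both sides of the arrow. C6-N8 rises to a double bond, and C6 ends with two neighbours, each joined to it by a double bond. N4-N9 rises to a triple bond, and these two nitrogens leave as dinitrogen. The formal charges on N4 and N9 appear in neither product.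

The drawings fix the two ends of the step and the bonds that differ between them; they carry no distances and no bond orders for any point between those ends. Reactant and products hold the same atoms, and each species is neutral overall.

At B3LYP-D3(BJ)/def2-SVP in the gas phase: electronic energies, counted from the minimum at the reactant end of the path; a bond's progress is the share made of its change in Wiberg bond order between the path's two ends. This step's barrier is 37.3 kcal/mol and its reaction energy -48.7 kcal/mol. The saddle point in numbers: C5-N8 2.15 Å (bond order 0.17), C5-C6 1.61 Å (bond order 0.77) and N8-N4 1.83 Å (bond order 0.44). There the three forming and breaking bonds have come 35% of their way on the mean; in its class, 165 steps computed alike, the median is 35% and eight of ten lie between 33% and 36%: this step lies at that median. Halved at the median of their reaction energies, -47.7 kcal/mol, these steps show a median of 35% at the saddle points of the more downhill half and of 35% in the other half: within a point of each other: in this class the two halves do not part; this step is of the more downhill half. Its class beside two others computed alike, in the order of their median reaction energies; each gives that median and the median of how far the bonds have come at the saddle points: this step's class, 165 steps: -47.7 kcal/mol, 35%; a propargyl Claisen-type [3,3]-sigmatropic rearrangement to an allene, 120 steps: -24.9 kcal/mol, 38%; a loss of carbon monoxide from a pyrrole-2,3-dione to an imidoylketene, 49 steps: +39.7 kcal/mol, 75%. On a next step of this step's class allow for 2 points to either side of the class's median: eight of ten or more of its steps lie within that. With the geometries unchanged, a better level, ωB97M-V/def2-TZVP, gives this step a barrier of 28.6 kcal/mol and a reaction energy of -55.8 kcal/mol. At ωB97M-V/def2-TZVP the median reaction energy for this step's class would be about -56 kcal/mol in place of -47.7 kcal/mol. At ωB97M-V/def2-TZVP the median reaction energy for the loss of carbon monoxide from a pyrrole-2,3-dione to an imidoylketene would be about +31 kcal/mol in place of +39.7 kcal/mol.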